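`CC[C:8]#[N+:3][N-:7]C.C[C:9]#[C:6]Br`

Ring of five reacting atoms, the place where the bonds change: C8, N3 and N7 belong to one molecule, C9 and C6 to the other. The whole step, labels in: `CC[C:8]#[N+:3][N-:7]C.C[C:9]#[C:6]Br>>CC[c:8]1[n:3][n:7](C)[c:6](Br)[c:9]1C`. The step drawn here, read from left to right, is a 1,3-dipolar cycloaddition of a nitrile imine to an alkyne.

Left side, two molecules. `CC[C:8]#[N+:3][N-:7]C` is the nitrile imine, with C8 triple-bonded to N3, a formal plus on N3 and a formal minus on N7. An ethyl group sits on C8 and a methyl group on N7. `C[C:9]#[C:6]Br` is the alkyne, with C9 triple-bonded to C6; C9 carries a methyl group and C6 a bromine. Right side, one molecule: `CCc1nn(C)c(Br)c1C`, a pyrazole, whose drawing has no formal charges.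

New on the product side: two bonds, C8-C9 and N7-C6. Note for later: the alkyne has two different ends, and the drawing pairs the bromine-bearing C6 with N7 and the methyl-bearing C9 with C8. No bond is gone outright in the drawing. What is gone is the triple bond of each reactant.

For both reaction energies the reactant side's energy is taken off the product side's: a difference between the separate, relaxed molecules of the two sides; the level is B3LYP-D3(BJ)/def2-SVP in the gas phase, for geometries and harmonic frequencies too; the class is one in which two molecules become one; free energies are for ideal gases at 298.15 K, each species at 1 atm. A correction of +17.4 kcal/mol leads from this step's reaction energy of -113.4 kcal/mol in electronic energy to -96.0 kcal/mol in free energy. Two molecules end as one, so free motion has turned into vibration: the entropy term alone comes to +13.7 kcal/mol; zero-point energy and thermal enthalpy make up the other +3.7 kcal/mol of the correction. Over 22,021 computed steps of every class in which two molecules become one (up to 28 non-hydrogen atoms), the correction has a median of +18.1 kcal/mol, and four in five lie between +16.1 kcal/mol and +19.7 kcal/mol; without a class to go by, the estimate is the electronic reaction energy plus 18.1 kcal/mol, give or take 2.0 kcal/mol. The margin is too narrow for some kinds of joining, though, whose correction is only about 15 kcal/mol. +20.0 kcal/mol is the median correction of 384 counted steps of this one class; four in five of them lie from +18.5 kcal/mol to +21.5 kcal/mol; this step's own correction lies under that range. With the class known, add 20.0 kcal/mol to a further step's electronic reaction energy to get the one in free energy, with a margin of 1.5 kcal/mol (how far that range reaches from its median); the margins told here describe the correction's spread, not the reaction energy's accuracy. This step by the coarser rule: -95.3 kcal/mol, against -96.0 kcal/mol from the calculation, a gap of 0.7 kcal/mol, inside that rule's margin of 2.0 kcal/mol. By the class's median, -113.4 kcal/mol plus 20.0 kcal/mol, the estimate for this step is -93.4 kcal/mol: a gap of 2.6 kcal/mol to the computed -96.0 kcal/mol, outside the class's margin of 1.5 kcal/mol; of the two the rule by the count of molecules lands nearer.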